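What does the step `[H]/N=[C:5](\[N:4]=[CH:7]/C)[O:9]C>>C[O:9][CH:7](C)[N:4]=[C:5]=N` do to its bonds, and what barrier does the calculation give it? C7-O9 has to be made and C5-O9 has to be broken. What is called its class here: steps of two public data sets, computed anew, whose bonds form, break and change in order between the same elements and in the same pattern as this one's.

The reactant `[H]/N=[C:5](\[N:4]=[CH:7]/C)[O:9]C` is a neutral open chain with no ring, and C5 is its centre. C5 carries three groups: a terminal imino nitrogen, joined by a double bond and bearing one hydrogen; the methoxy oxygen O9, joined by a single bond; and N4, also joined by a single bond. N4 is in turn joined to C7 by a double bond, and C7 bears one hydrogen and one methyl group. The reactant therefore holds two carbon-nitrogen double bonds at N4 and at the terminal nitrogen, one on each side of C5, and O9 stands on the carbon between them.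

The step involves one molecule and no other reagent, and the product has the same atoms as the reactant. O9 keeps its methyl group and passes from C5 to C7, across N4. C7-N4 drops to a single bond, and C5-N4 rises to a double bond. The terminal nitrogen keeps its hydrogen and its double bond to C5.

In the product `C[O:9][CH:7](C)[N:4]=[C:5]=N`, the new bond is C7-O9. C7 now bears four different groups: the methoxy group, the methyl group, a hydrogen and N4. C5 bears no oxygen and stands between two double bonds, as the central carbon of a carbodiimide. At the saddle point, the reacting atoms C5, N4, C7 and O9 form a ring of four atoms.

Barriers from the minimum at the reactant end of the path, in electronic energy, in the gas phase, on geometries optimised at B3LYP-D3(BJ)/def2-SVP. 51.5 kcal/mol at B3LYP/def2-SVP, 51.2 kcal/mol at B3LYP-D3(BJ)/def2-SVP: this step's barrier moves by -0.3 kcal/mol between the two. Eight of ten of the 72 steps of its class computed alike show a move between -1.3 kcal/mol and -0.2 kcal/mol, with a median of -0.7 kcal/mol: this step lies inside that span. Add the class's median to a barrier at B3LYP/def2-SVP: in eight of ten or more of these steps the sum lay within 0.6 kcal/mol of the barrier at B3LYP-D3(BJ)/def2-SVP; on a next step of the class allow for as much. For this step too the sum came within the allowance: 50.8 kcal/mol, 0.4 kcal/mol from its barrier at B3LYP-D3(BJ)/def2-SVP; taken as it is, the barrier at B3LYP/def2-SVP misses that at B3LYP-D3(BJ)/def2-SVP by 0.3 kcal/mol; this step is itself among the 72 steps counted.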